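A: The forecaster saw the drawn step with its changing bonds marked, and it saw no number of the calculation: `CC(C)(C)O[C@@:7](Oc1ccccc1)([N@@H+:2](Cc1ccc(Cc2cc(-c3cccnc3N)on2)cc1)Cc1ccn[nH]1)[O-:1].[O:4]=[c:11]1cccc[nH:8]1>>c1(c(cccn1)-c1onc(c1)Cc1ccc(C[N:2]([C@@:7](OC(C)(C)C)(Oc2ccccc2)[OH:1])Cc2[nH]ncc2)cc1)N.[n:8]1[c:11]([OH:4])cccc1`

B: What could it read there?

A: Two molecules, the substrate and the pyridone. In the substrate, C7 carries a tert-butoxy group, a phenoxy group, O1 with a negative charge, and N2 with a positive charge and H2. In the pyridone, H8 is bonded to N8, and O4 is double-bonded to C11. On the right, O1-H8 and H2-O4 form, while N2-H2 and N8-H8 break. What it could not read was any energy or any length.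

B: Name the step for me.

A: The change drawn is a proton relay by way of 2-pyridone which converts a zwitterionic tetrahedral adduct into the neutral one.

B: How did the forecaster picture it?

A: The forecaster pictured both protons moving in one event. It expected H8 to reach O1 first, or nearly so. That should make O4 much more basic, and H2 would then follow.

B: On what grounds?

A: The forecaster reasoned that O1 was a very strong base. It judged the ammonium at N2 to be unusually acidic because C7 bore three withdrawing oxygen substituents.

B: And the height of the climb?

A: It reasoned that energy would have to go into tightening the cycle and reorganizing the pyridone's bonds. It concluded that the barrier should not vanish entirely.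

B: What did it picture at the highest point?

A: H2 should sit closer to N2 than to O4. The bond from N2 to H2 would be clearly stretched, and the bond from H2 to O4 would be long.

B: Now the calculation. What does it rest on?

A: The origin of both energies and geometries is OrbMol v2 (a neural network potential). Here, values are gas-phase electronic energy, measured from the reactant-side minimum; in that minimum the molecules form a single complex.

B: How high is the climb, then?

A: The calculation finds a barrier that comes to 7.3 kcal/mol. The blind guess of 3.0 kcal/mol for the barrier lay 4.3 kcal/mol too low. The start is one located arrangement of the partners, in one conformer, which need not be the lowest.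

B: Which atom do we take next?

A: Take H8. Its bond to N8 appears as N8-H8 measuring 1.04 Å in the path's first minimum beside N8-H8 of length 1.48 Å at the saddle. On the oxygen side, the optimised structures have an O1-H8 distance of 1.08 Å at the saddle point beside O1-H8 of length 1.00 Å at the product end.

B: What do the bond orders add?

A: The bond orders are Wiberg's, computed with GFN2-xTB. The two bonds to H8 come with a bond order of 0.24 for N8-H8 at the transition state and a bond order of 0.62 for O1-H8. The carbon-oxygen bonds on either side of the relay show a bond order of 1.09 for C7-O1 and a bond order of 1.33 for O4-C11.

B: And around H2?

A: Its two bonds carry a bond order of 0.60 for N2-H2 and a bond order of 0.29 for H2-O4.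

B: Give me the lengths on the nitrogen side.

A: The computed structures have N2-H2 of length 1.04 Å at the path's start beside an N2-H2 distance of 1.16 Å at the transition state. The forecast of 1.18 Å for N2-H2 lay 0.02 Å too long.

B: And on the oxygen side of H2?

A: Here the optimised geometries give an H2-O4 separation of 1.00 Å at the product end of the path beside H2-O4 measuring 1.37 Å at the transition state. The guess of 1.38 Å for H2-O4 ended up 0.01 Å too long. The potential aims to copy ωB97M-V in def2-TZVPD. The energy of the saddle point was lowered by three tenths of a kcal/mol, a correction fitted to DFT on like steps. Zero-point energy is left out of the electronic energies, while a hydrogen moves in this step.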